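`CC[C:2](C(=O)OC)=[N+:3]=[N-:9].FC(F)[C:6]#[CH:5]`

Start with the diazo partner, `CC[C:2](=[N+:3]=[N-:9])C(=O)OC`. C2 is the carbon that holds the nitrogen chain, and it also carries an ethyl group and a methyl ester. N3 sits on C2, and N9 is the end nitrogen. The other partner is a terminal alkyne: C5 is the end carbon and bears a hydrogen, while C6 bears the group that changes from member to member. With the difluoromethyl group in place, the whole reaction is drawn as `CC[C:2](C(=O)OC)=[N+:3]=[N-:9].FC(F)[C:6]#[CH:5]>>CC[C@:2]1(C(=O)OC)[N:3]=[N:9][C:6](C(F)F)=[CH:5]1`.

Two bonds form, C2-C5 and N9-C6, and the atoms C2, N3, N9, C6 and C5 end up in one ring of five atoms. C2-N3 drops to a single bond. In the drawn product a double bond joins N3 and N9, and another joins C5 and C6. The ester and the ethyl group stay the same throughout. Every change sits on C6, the carbon that takes up the new bond to N9.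

The five alkynes fall into three groups as drawn. Two carry a ring joined straight to C6 through a ring carbon: the 4-pyridyl member, `[CH:5]#[C:6]c1ccncc1`, and the 2-furyl member, `[CH:5]#[C:6]c1ccco1`. In both, the double bonds of the ring stand right next to the alkyne. Two others put a saturated carbon on C6, and that carbon bears two heteroatoms. In the difluoromethyl member, `[CH:5]#[C:6]C(F)F`, these are two fluorines. In the 1,3-dioxolan-2-yl member, `[CH:5]#[C:6]C1OCCO1`, they are the two oxygens of a five-membered ring. The cyanomethyl member, `[CH:5]#[C:6]CC#N`, stands alone, with a methylene on C6 and the cyano group on that methylene.

What should all this do to the barrier? One would expect the group on C6 to act in two ways: it should lower the empty orbital of the alkyne, and it should spread charge building at C6 by conjugation. The forecaster reasoned that the 4-pyridyl ring would do both and would give the lowest barrier. The forecaster judged that the pull of two fluorines would put the difluoromethyl member second. The forecaster argued that the 2-furyl ring would help by conjugation but would push back against the dipole and land third. The cyanomethyl group should pull through one methylene, more weakly than two fluorines, and would come fourth. The 1,3-dioxolan-2-yl group was expected to pull mildly and offer no conjugation, and it should have the highest barrier.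

Unless something else is named, an energy here is an electronic energy at ωB97M-V/def2-TZVP on geometries from B3LYP-D3(BJ)/def2-SVP in the gas phase and a barrier is counted from the complex of the two partners.

The barriers come next. The blind forecast that the barriers would rise in the order the 4-pyridyl member, the difluoromethyl member, the 2-furyl member, the cyanomethyl member and the 1,3-dioxolan-2-yl member does not hold: in rising order of the barrier in electronic energy above the complex of the two partners at ωB97M-V/def2-TZVP//B3LYP-D3(BJ)/def2-SVP in the gas phase: the difluoromethyl member, 18.9 kcal/mol; the cyanomethyl member, 20.2 kcal/mol, and the 2-furyl member, 20.3 kcal/mol, and the 1,3-dioxolan-2-yl member, 20.9 kcal/mol, about the same; the 4-pyridyl member, 22.4 kcal/mol. Across the five members the calculation covers a range of 3.5 kcal/mol between the lowest and the highest value of the barrier in electronic energy above the complex of the two partners at ωB97M-V/def2-TZVP//B3LYP-D3(BJ)/def2-SVP in the gas phase in the series. The companion figure is a range of 2.9 kcal/mol between the lowest and the highest value of the barrier in electronic energy above the complex of the two partners at B3LYP-D3(BJ)/def2-SVP in the gas phase in the series.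

What does each ring closure give back in energy? Take the difluoromethyl alkyne, with a reaction energy of -46.5 kcal/mol in electronic energy between the minima at the two ends of the path at ωB97M-V/def2-TZVP//B3LYP-D3(BJ)/def2-SVP in the gas phase for the difluoromethyl member. The pyridine ring comes with a reaction energy of -43.2 kcal/mol in electronic energy between the minima at the two ends of the path at ωB97M-V/def2-TZVP//B3LYP-D3(BJ)/def2-SVP in the gas phase for the 4-pyridyl member. Beside these stands a reaction energy of -46.0 kcal/mol in electronic energy between the minima at the two ends of the path at ωB97M-V/def2-TZVP//B3LYP-D3(BJ)/def2-SVP in the gas phase for the 1,3-dioxolan-2-yl member. The nitrile partner has a reaction energy of -47.4 kcal/mol in electronic energy between the minima at the two ends of the path at ωB97M-V/def2-TZVP//B3LYP-D3(BJ)/def2-SVP in the gas phase for the cyanomethyl member. The furan ring completes the set with a reaction energy of -45.9 kcal/mol in electronic energy between the minima at the two ends of the path at ωB97M-V/def2-TZVP//B3LYP-D3(BJ)/def2-SVP in the gas phase for the 2-furyl member.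

Now the shape of the saddle point, one bond at a time. In rising order of the length of C2-C5 at the transition state: the 4-pyridyl member, 2.12 Å; the 2-furyl member, 2.19 Å, and the difluoromethyl member, 2.19 Å, and the 1,3-dioxolan-2-yl member, 2.22 Å, and the cyanomethyl member, 2.22 Å, about the same. For the new bond at the nitrogen end, the optimised structures have an N9-C6 distance of 2.40 Å at the transition state of the 4-pyridyl member and an N9-C6 distance of 2.33 Å at the transition state of the 2-furyl member. The remaining three have an N9-C6 distance of 2.30 Å at the transition state of the difluoromethyl member, an N9-C6 distance of 2.28 Å at the transition state of the cyanomethyl member and an N9-C6 distance of 2.26 Å at the transition state of the 1,3-dioxolan-2-yl member.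

How far have the bonds come at that point? The bond orders are of Wiberg's kind, in the IAO basis, at B3LYP-D3(BJ)/def2-SVP. The transition state is early in all five members. On average the two forming bonds stand at 28% of their change in bond order at the transition state of the 4-pyridyl member, and on average the two forming bonds stand at 27% of their change in bond order at the transition state of the 2-furyl member.

How evenly do the two bonds change? In rising order of the synchronicity at the transition state: the 4-pyridyl member, 0.74; the 2-furyl member, 0.85, and the difluoromethyl member, 0.85, and the cyanomethyl member, 0.89, and the 1,3-dioxolan-2-yl member, 0.90, about the same.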